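`C[c:5]1o[c:8](C)[cH:4][cH:1]1.FC(F)[CH:3]=[O:6]>>C[C@:5]12O[C@:8](C)([CH:4]=[CH:1]1)[O:6][C@@H:3]2C(F)F`

`C[c:5]1o[c:8](C)[cH:4][cH:1]1.c1coc([CH:3]=[O:6])n1>>C[C@@:5]12O[C@@:8](C)([CH:4]=[CH:1]1)[O:6][C@H:3]2c1ncco1`

The two reactions shown share their class: either one, taken from left to right as drawn, is a hetero-Diels-Alder reaction of a diene with a heterodienophile.

Both left-hand sides hold the same diene, a furan ring with one methyl group on C5 and one on C8, and in both the second molecule is an aldehyde, with a carbon-oxygen double bond between C3 and O6 and a hydrogen on C3. The one group that is changed is the third substituent of C3: the difluoromethyl member carries a difluoromethyl group there, and the oxazol-2-yl member an oxazol-2-yl group, bonded through the ring carbon between the ring oxygen and the ring nitrogen. Each right-hand side is one bicyclic molecule. It has two bonds that the left-hand side lacks, the new bond C5-C3 and the new bond C8-O6, and these close a six-membered ring of C5, C1, C4, C8, O6 and C3. No atoms bonded on the left-hand side are parted on the right-hand side. C5-C1 drops to a single bond, C4-C8 drops to a single bond, C3-O6 drops to a single bond, and C1-C4 rises to a double bond. On both sides the changed group stands directly on C3, an atom whose bonds change.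

A reaction energy is, for both members, the difference between the separate, relaxed molecules of the two sides, left-hand side subtracted from right-hand side; two reaction energies within 1.0 kcal/mol of each other are too close to call; otherwise the more negative one is named as the lower; at neither level is a structure relaxed again: reactants and products stand as optimised at B3LYP-D3(BJ)/def2-SVP; what is compared throughout is the electronic reaction energy in the gas phase. The difluoromethyl member has a reaction energy of -4.0 kcal/mol at B3LYP-D3(BJ)/def2-SVP, the oxazol-2-yl member one of 3.6 kcal/mol: the difluoromethyl member is lower in reaction energy by 7.6 kcal/mol. The difluoromethyl member's reaction energy at B3LYP-D3(BJ)/def2-TZVP amounts to 1.8 kcal/mol, the oxazol-2-yl member's to 8.4 kcal/mol; the two differ by 6.6 kcal/mol, with the difluoromethyl member the lower. Subtracting the difluoromethyl member's reaction energy from the oxazol-2-yl member's gives the energy of a formal exchange: the oxazol-2-yl member's reaction forwards, the difluoromethyl member's backwards. As the level changes, the difluoromethyl member's reaction energy shifts by +5.8 kcal/mol, the oxazol-2-yl member's by +4.8 kcal/mol: the difference goes from +7.6 kcal/mol to +6.6 kcal/mol, a change of 1.0 kcal/mol. For 1,499 counted pairs from 1,358 reactions of the class, a reaction energy shifts by 7.2 kcal/mol in the median, a difference by 0.5 kcal/mol (sizes only); eight in ten differences change by 1.1 kcal/mol at most; a lower member can be named at B3LYP-D3(BJ)/def2-SVP in 1,075 pairs: at B3LYP-D3(BJ)/def2-TZVP the same member is lower in 990, the other in 3, and the call is too close in 82; this pair was itself counted for the class. For one more pair from the class, take the difference at B3LYP-D3(BJ)/def2-TZVP to be its value at B3LYP-D3(BJ)/def2-SVP: within 1.1 kcal/mol of that value eight times out of ten; in 990 of the 1,075 ranked pairs the lower member stays the same; a difference changes by 0.5 kcal/mol in the median, a reaction energy on its own shifts by 7.2 kcal/mol: at least twice as much; the counts compare one setting with the other and give no verdict on either level. This pair's own difference changes by 1.0 kcal/mol between the two settings, within the rule's 1.1 kcal/mol; the difluoromethyl member stays the lower member, at B3LYP-D3(BJ)/def2-SVP and at B3LYP-D3(BJ)/def2-TZVP.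

How often such an estimate holds was counted on some computed cases of the class; for further cases it may hold less often.

With the geometries unchanged, a better level, ωB97M-V/def2-TZVP, gives reaction energies of -8.1 kcal/mol for the difluoromethyl member and -2.8 kcal/mol for the oxazol-2-yl member. In electronic energy the step for the difluoromethyl member is therefore downhill, not uphill. Whether the step for the oxazol-2-yl member is uphill or downhill therefore depends on the level.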